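`C[C:8](=O)[O:5]/[CH:3]=[CH:4]\[CH:1]=[N:9]\Cc1ccccc1`

An acetyl group sits on O5 and a benzyl group on N9 in the structures as drawn: `C[C:8](=O)[O:5]/[CH:3]=[CH:4]\[CH:1]=[N:9]\Cc1ccccc1>>C[C:8](=O)[N:9](Cc1ccccc1)/[CH:1]=[CH:4]\[CH:3]=[O:5]`. As drawn, from left to right, this step is a 1,5-shift of an acyl group from oxygen to nitrogen. The reactant `C[C:8](=O)[O:5]/[CH:3]=[CH:4]\[CH:1]=[N:9]\Cc1ccccc1` is an open chain that runs O5, C3, C4, C1, N9, and its one ring is the phenyl ring of the benzyl group. O5 is bonded to C3 and to the carbonyl carbon C8, which also bears a methyl group and the carbonyl oxygen. C3 and C4 are joined by a double bond, each carries one hydrogen, and O5 and C1 stand cis across that bond. A single bond joins C4 to C1. C1 carries one hydrogen and is double-bonded to N9. N9 bears no hydrogen; it carries the benzyl group through the methylene carbon, and that carbon stands trans to C4 across the double bond to C1. All formal charges are zero on both sides of the reaction. The acetyl carbon C8 changes partners: the O5-C8 bond breaks and the N9-C8 bond forms. Along the chain, the N9-C1 bond drops to a single bond, the C1-C4 bond rises to a double bond, the C4-C3 bond drops to a single bond, and the C3-O5 bond rises to a double bond. The product `C[C:8](=O)[N:9](/[CH:1]=[CH:4]\[CH:3]=[O:5])Cc1ccccc1` has a new amide at N9, which now bears the acetyl group, the benzyl group and C1, and a new aldehyde at C3, with N9 and C3 cis across the new C1-C4 double bond. On geometries from B3LYP-D3(BJ)/def2-SVP throughout: electronic energies in the gas phase, with barriers from the reactant at its lowest located minimum. The barrier of this step: 15.3 kcal/mol at M06-2X/def2-TZVP; 14.1 kcal/mol at ωB97M-V/def2-TZVP; the move, -1.2 kcal/mol. The 96 steps of its class computed alike show -0.8 kcal/mol in the median for that change, eight of ten between -1.8 kcal/mol and -0.5 kcal/mol: this step lies inside that span. For a next step of this class computed alike: add the class's median to the barrier at M06-2X/def2-TZVP and allow for 1.0 kcal/mol: in eight of ten or more of these steps the sum lay that near the barrier at ωB97M-V/def2-TZVP. This step's own sum, 14.5 kcal/mol, misses its barrier at ωB97M-V/def2-TZVP by 0.4 kcal/mol: within the allowance; taken as it is, the barrier at M06-2X/def2-TZVP misses that at ωB97M-V/def2-TZVP by 1.2 kcal/mol; this step is itself among the 96 steps counted.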